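The forecaster could see the structures and which bonds change, and it could see no number from the calculation. It had no barrier, no length and no bond order to work from. The step as drawn is `COC(=O)[C:5]1=[CH:3][C@H:1]2C[C@@](C)([N+](=O)[O-])[C@@H:8]1[O:2][C:9]2=O>>COC(=O)[C:5]1=[CH:8][C@](C)([N+](=O)[O-])C[CH:1]=[CH:3]1.O=[C:9]=[O:2]`.

As drawn, from left to right, this step is a retro-Diels-Alder loss of carbon dioxide from the bicyclic adduct of a 2-pyrone and an alkene.

What can be read off the drawing? The reactant holds a six-membered carbon ring. A bridge of O2 and C9 spans that ring from C8 to C1, and C9 carries a carbonyl oxygen. C5 bears the ester group and is joined to C8. The carbon next to C8 on the other side bears the methyl and nitro groups. Two bonds break, C1-C9 and C8-O2, and O2 and C9 leave as carbon dioxide. In the drawn ring, C1-C3 and C5-C8 each rise to a double bond, while C3-C5 drops to a single bond. O2-C9 rises to a double bond in the departing molecule.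

What should the two breaking bonds look like at the transition state? The forecaster reasoned that C8 would pick up partial positive or radical character as C8-O2 stretched. It reasoned that this character would spread into the C3-C5 double bond and, mistakenly, toward the ester group: such character can reach C3, but not the ester, which sits on the middle carbon of the allyl unit. The forecaster thought that the nitro group beside C8 would discourage positive character there, so C8-O2 should not run too far ahead. The forecaster expected C8-O2 to be only moderately the shorter of the two breaking bonds. The forecaster reasoned that the departing carbon dioxide fragment would be a poor leaving group until late, so C1-C9 should be noticeably more stretched.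

Where on the path should the transition state stand? The forecaster reasoned that the strong driving force should place it before the midpoint. It expected both partial bonds to be substantially elongated, and it concluded that the transition state would be central.

How high should the barrier be? The forecaster reasoned that conjugation with the ester group would lower it somewhat. It thought that the nitro group would raise it somewhat.

Now the calculation, which locates a transition state with a single imaginary frequency of 520i cm-1.

What happens to C1-C9 on the way there? The bond starts from a C1-C9 distance of 1.53 Å at the reactant end of the path and reaches a C1-C9 distance of 1.82 Å at the transition state. The forecast of 2.25 Å for C1-C9 came out 0.43 Å too long.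

And the carbon-oxygen bond? C8-O2 goes from a C8-O2 distance of 1.45 Å at the reactant end of the path to a C8-O2 distance of 2.14 Å at the transition state. The forecast of 2.05 Å for C8-O2 came out 0.09 Å too short, which counts as a hit. The guess that C8-O2 would be the shorter breaking bond and C1-C9 the more stretched does not hold.

Lengths are one measure of what a bond has undergone. Bond orders are Wiberg bond orders in the IAO basis and charges are IAO charges, at B3LYP-D3(BJ)/def2-SVP. What remains of the two breaking bonds at the saddle point is a C1-C9 bond order of 0.56 at the transition state and a C8-O2 bond order of 0.28. C1-C9 has covered 40% of the way to its product bond order, and C8-O2 has covered 69% of the way to its product bond order. On average the two breaking bonds stand at 55% of their change in bond order. The blind forecast that the transition state would be central holds: the transition state is central.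

How are the two events timed? The path runs in one stage, and at the transition state, C8-O2 is further along than C1-C9. The calculation assigns the step a synchronicity of 0.74 at the transition state. The motion that carries the molecule across the saddle point comes next. C1-C9 makes up 70% of the stretching of the two breaking bonds in the imaginary mode, and C8-O2 makes up 30% of the stretching of the two breaking bonds in the imaginary mode.

What has the rest of the framework done by then? The carbon ring shows a C1-C3 bond order of 1.30 at the transition state, a C5-C8 bond order of 1.39 and a C3-C5 bond order of 1.38. The departing fragment has an O2-C9 bond order of 1.50.

That leaves the energies. Unless something else is named, an energy here is a free energy (low modes after Grimme, 1 M) at ωB97M-V/def2-TZVP on geometries from B3LYP-D3(BJ)/def2-SVP in the gas phase, and a barrier is counted from the reactant at its lowest located minimum. The whole step carries a reaction energy in free energy (low modes after Grimme, 1 M) between the separate, relaxed molecules of the two sides at ωB97M-V/def2-TZVP//B3LYP-D3(BJ)/def2-SVP in the gas phase that comes to -16.1 kcal/mol. The transition state stands at the top of a barrier of 36.8 kcal/mol in free energy (low modes after Grimme, 1 M) above the reactant at its lowest located minimum at ωB97M-V/def2-TZVP//B3LYP-D3(BJ)/def2-SVP in the gas phase. The blind forecast of 30.0 kcal/mol for the barrier in free energy (low modes after Grimme, 1 M) above the reactant at its lowest located minimum at ωB97M-V/def2-TZVP//B3LYP-D3(BJ)/def2-SVP in the gas phase came out 6.8 kcal/mol too low.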